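Question: how high is the barrier of the step `N[N:7]=[C:3]=O.N[CH:1]=[O:4]>>N[N:7]1[C:3](=O)[O:4][CH:1]1N`, where does it stand among steps of its like, and what is to be allowed for on a next one? An amino group sits on N7 of the isocyanate `N[N:7]=[C:3]=O`, and another amino group, beside one hydrogen, sits on C1 of formamide `N[CH:1]=[O:4]`. In this step, as in every member of its class, a carbon-nitrogen bond forms, a carbon-oxygen bond forms, a carbon-nitrogen double bond becomes a single bond and a carbon-oxygen double bond becomes a single bond; the members are steps that start from two molecules, all from a public data set and recomputed here. Membership goes by the changing bonds and by which of them share an atom, not by what else the molecules bear; the largest member has 9 non-hydrogen atoms.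

In the isocyanate, C3 is the central carbon of a cumulated chain: it carries a double bond to N7 and a double bond to an oxygen that bears no label. In formamide, C1 carries the double bond to O4. The nitrogen N7 bonds to the formamide carbon, and the new bond N7-C1 forms. The formamide oxygen bonds to the isocyanate carbon, and the new bond C3-O4 forms. C1-O4 drops to a single bond, and N7-C3 drops to a single bond. The reacting atoms N7, C3, O4 and C1 form a ring of four atoms at the saddle point. The product is a four-membered ring: N7 now bears its amino group and single bonds to C3 and C1, C3 bears the unlabelled oxygen by a double bond, and C1 bears its amino group and its hydrogen.

Electronic energies in the gas phase, barriers from the separated molecules; both levels on geometries from B3LYP-D3(BJ)/def2-SVP. Between B3LYP-D3(BJ)/def2-SVP and ωB97M-V/def2-TZVP this step's barrier moves by +0.9 kcal/mol: from 18.2 kcal/mol to 19.1 kcal/mol. Eight of ten of the 88 steps of its class computed alike show a move between -0.4 kcal/mol and +2.4 kcal/mol, with a median of +1.0 kcal/mol: this step lies inside that span. The class moves by +1.0 kcal/mol in the median, by less than its allowance; on a single step the median may help or not; for a next step of this class computed alike, add the class's median to its barrier at B3LYP-D3(BJ)/def2-SVP and allow 1.4 kcal/mol either way for the barrier at ωB97M-V/def2-TZVP: eight of ten or more of the counted steps lay inside. This step's own two misses: 0.9 kcal/mol with nothing added, 0.1 kcal/mol with the median added (19.2 kcal/mol against 19.1 kcal/mol); the second is within the allowance. The 88 steps counted include this step.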